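The job in `C[S@@:9](=O)[O:1][CH2:8][C:5]#[C:6]CC#N>>C[S@@:9](=O)(=[O:1])[C:6](CC#N)=[C:5]=[CH2:8]` is to make C6-S9 and break C8-O1. The step drawn here, read from left to right, is a [2,3] rearrangement of a propargyl sulfinate to an allenyl sulfone. On the left sits the sulfinate ester: S9 carries a methyl group, a doubly bonded oxygen and O1, and O1 is singly bonded to C8. C8 is a methylene carbon tied to C5, one end of a carbon-carbon triple bond. The other alkyne carbon, C6, bears a methylene group that ends in a cyano group. On the right sits the allenyl sulfone, where S9 carries the methyl group, O1, the other oxygen and C6. In this molecule C6 holds S9 and the cyanomethyl arm, C8 is a methylene end with two hydrogens, and C5, the middle carbon of the allene, has just C6 and C8 as neighbours. C5-C8 rises to a double bond, and O1-S9 rises to a double bond as well. C6-C5 is a triple bond in the sulfinate and a double bond in the sulfone. The reacting atoms S9, O1, C8, C5 and C6 form a ring of five atoms at the transition state. Electronic energies in the gas phase are used throughout; a reaction energy is the difference between the reactant and the product, each at its lowest located minimum; one set of geometries, optimised at B3LYP-D3(BJ)/def2-SVP, serves both levels. The reaction energy of this step is -11.8 kcal/mol at M06-2X/def2-TZVP, -15.0 kcal/mol at ωB97M-V/def2-TZVP: the reaction energy shifts by -3.2 kcal/mol. Among the 78 steps counted for this class, the median shift is -3.1 kcal/mol and eight of ten fall between -3.6 kcal/mol and -2.5 kcal/mol; among those counted, this step lies inside that span. On a further step of the class, take 3.1 kcal/mol off the value at M06-2X/def2-TZVP, and the result estimates its reaction energy at ωB97M-V/def2-TZVP, allowing 0.6 kcal/mol, that span's farthest reach from its median; the margin tells how well the one level can stand in for the other in this class, not how accurate either is. Applied to this step, the rule turns -11.8 kcal/mol into -14.9 kcal/mol (less 3.1 kcal/mol), against -15.0 kcal/mol at ωB97M-V/def2-TZVP, a gap of 0.1 kcal/mol, inside the margin.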